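`C[CH:9]1[O:8][C:5](=O)[NH:1]1`

Two ring bonds have to go in this step: C9-N1 breaks and C5-O8 breaks. The starting compound `C[CH:9]1[O:8][C:5](=O)[NH:1]1` is a ring of four atoms as drawn, in which C9 carries a methyl group and is joined to both N1 and O8, while C5 bears an exocyclic oxygen and links the same two heteroatoms. Cutting the two bonds named leaves two pieces, `C[CH:9]=[O:8]` and `O=[C:5]=[NH:1]`. In the drawn structures C9-O8 rises to a double bond, and N1-C5 rises to a double bond as well. No atom migrates and no bond is made between atoms that were unconnected in the starting ring.

At the saddle point the reacting atoms form a ring of four atoms. The saddle point and the minima on both sides of it were optimised at B3LYP-D3(BJ)/def2-SVP, and every other level discussed below enters as a single point on those structures. What remains open is a matter of numbers. How high is the barrier to this fragmentation? What does each of the other levels give for it? What part does the dispersion term play?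

A convention is needed to begin with: the level is B3LYP-D3(BJ)/def2-SVP in the gas phase and the energies are given in electronic energy, unless something else is named; a barrier is counted from the minimum at the reactant end of the path.

For the barrier, on the geometries optimised at B3LYP-D3(BJ)/def2-SVP, the saddle point's and those of the minima on both sides, the barrier in electronic energy above the minimum at the reactant end of the path in the gas phase comes to 39.2 kcal/mol at B3LYP-D3(BJ)/def2-SVP, 39.4 kcal/mol at B3LYP/def2-SVP and 42.2 kcal/mol at M06-2X/def2-TZVP.

The reaction energies are a separate matter. The geometry's own level yields a reaction energy of 7.4 kcal/mol in electronic energy between the minima at the two ends of the path at B3LYP-D3(BJ)/def2-SVP in the gas phase. The calculation with the dispersion term left out has a reaction energy of 6.6 kcal/mol in electronic energy between the minima at the two ends of the path at B3LYP/def2-SVP//B3LYP-D3(BJ)/def2-SVP in the gas phase. The remaining level returns a reaction energy of 8.4 kcal/mol in electronic energy between the minima at the two ends of the path at M06-2X/def2-TZVP//B3LYP-D3(BJ)/def2-SVP in the gas phase.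

The shifts against the geometry's own level come next, in the same order. As for the dispersion correction, at B3LYP-D3(BJ)/def2-SVP, in electronic energy, the D3(BJ) dispersion term moves the barrier, counted from the minimum at the reactant end of the path, by 0.2 kcal/mol, which counts as about the same. For the other level, going from B3LYP-D3(BJ)/def2-SVP to M06-2X/def2-TZVP//B3LYP-D3(BJ)/def2-SVP, in electronic energy in the gas phase, raises the barrier, counted from the minimum at the reactant end of the path, by 3.0 kcal/mol.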